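Look at this step with me, class: `c1cc(c(cc1)NNC(=O)c1c(/[NH+:9]=[C:1](\c2ccc(F)cc2)C)cccc1F)Cl.C[c:3]1[cH:8]cc[nH:6]1.c1c(cccc1)OP(Oc1ccccc1)(=O)[O-]>>c1(NNC(=O)c2c(cccc2F)[NH:9][C@:1](C)([C@@H:8]2C=C[NH+:6]=[C:3]2C)c2ccc(cc2)F)ccccc1Cl.c1ccccc1OP(Oc1ccccc1)([O-])=O`. The forecaster thought at once of C1 as a strongly electrophilic carbon. It reasoned that a charged partner of this kind should be a good acceptor for the neutral ring.

What pulls the other way? The forecaster argued that C1 would become a quaternary centre under attack. It reasoned that the fluoroaryl groups would temper the reactivity of the iminium. It judged attack at the beta position of the pyrrole to be less favourable than attack at the alpha position. The forecaster thought that the adjacent methyl group would help the developing cation at C3.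

And the phosphate, what would it do? The forecaster pictured the anion gripping the hydrogens on N9 and N6. It reasoned that the tight ion pair would be strongly stabilised in the reactants, and it argued that this would raise the barrier.

The forecaster reasoned that no proton would leave in this step and that the ring would give up its aromatic character. It concluded that the step should be uphill and that the transition state should be fairly late. The forecaster guessed one length for the forming C1-C8 bond and one free-energy barrier.

Now you can turn to the calculation. As drawn, the step is an addition of an indole or pyrrole to an iminium ion, with a phosphate beside both. Behind the geometries and energies stands the neural network potential OrbMol v2. Gas-phase free energy (298 K, 1 atm, low modes after Grimme) is meant, counted from the path's first minimum, unless noted; at the start of the path the molecules form a single complex.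

How high is the climb? You get a barrier of 21.7 kcal/mol. The blind forecast of 15.0 kcal/mol for the barrier lay 6.7 kcal/mol too low. The path was traced from a single initial conformer.

And what does the whole step cost? Next comes a reaction energy that comes to 13.6 kcal/mol from start to end of the path, where the products stay together as an ion pair.

Read the two sides of the drawing again, bond by bond. C1-C8 forms, C1-N9 turns into a single bond, C8-C3 turns into a single bond, and C3-N6 turns into a double bond. The Wiberg bond orders were taken from GFN2-xTB.

What does the saddle point look like in these terms? At the new bond and at the iminium bond you find a bond order of 0.40 for C1-C8 at the transition state and a bond order of 1.29 for C1-N9. Inside the ring the computation returns a bond order of 1.23 for C8-C3 and a bond order of 1.42 for C3-N6.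

How long is the new bond? Here you have a C1-C8 length of 1.58 Å at the product end of the path, and beside it C1-C8 measuring 2.08 Å in the transition structure. The guess of 2.10 Å for C1-C8 turned out 0.02 Å too long. The potential approximates ωB97M-V with def2-TZVPD. One shift fitted to DFT on steps of this kind raised the energy of the saddle point by four tenths of a kcal/mol.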